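`c1cc([C:9](c2ccoc2)=[O+:2][O-:5])co1.[OH2:7]`

Two furan rings sit on the reacting carbon C9 of the left-hand structure, each joined to it through a ring carbon one atom removed from the ring oxygen. The step as drawn is `c1cc([C:9](c2ccoc2)=[O+:2][O-:5])co1.[OH2:7]>>c1cc([C:9](c2ccoc2)([O:2][OH:5])[OH:7])co1`. As drawn, from left to right, this step is an addition of the O-H bond of a single water or alcohol molecule across a carbonyl oxide, computed in the gas phase. The left side holds two molecules. In the carbonyl oxide `c1cc([C:9](c2ccoc2)=[O+:2][O-:5])co1`, C9 is doubly bonded to O2; O2 bears the formal positive charge, and the terminal O5, singly bonded to O2, bears the formal negative charge. The partner is water, `[OH2:7]`, in which O7 carries the named hydrogen H7 and one further hydrogen. The right side holds one neutral molecule, `c1cc([C:9](c2ccoc2)([O:2][OH:5])[OH:7])co1`. Its C9 has four single bonds: two to the furan rings, one to O2 and one to O7, now the oxygen of a hydroxyl group. O2 and O5 form a chain that ends in H7, a hydroperoxy group on C9. The new bonds are C9-O7 and O5-H7. The O7-H7 bond breaks. C9-O2 drops to a single bond. The comparison is of electronic energies in the gas phase; a reaction energy is the difference between the separate, relaxed molecules of the two sides; one set of geometries, optimised at B3LYP-D3(BJ)/def2-SVP, serves both levels. For this step the calculation gives a reaction energy of -30.1 kcal/mol at B3LYP/def2-SVP and of -32.9 kcal/mol at B3LYP-D3(BJ)/def2-SVP: the reaction energy shifts by -2.8 kcal/mol. Among the 124 steps counted for this class, the same change of level shifts the reaction energy by -4.9 kcal/mol in the median, by -6.9 kcal/mol to -2.9 kcal/mol in eight of ten; among those counted, this step lies over that span. With a further step of this class in hand, its reaction energy at B3LYP/def2-SVP less 4.9 kcal/mol stands for the one at B3LYP-D3(BJ)/def2-SVP, usually to within 2.0 kcal/mol, that span's farthest reach from its median; it is the shift's spread that the margin measures: how near either level comes to the true value is another matter. Worked on this step, -30.1 kcal/mol less 4.9 kcal/mol makes -35.0 kcal/mol; the calculation at B3LYP-D3(BJ)/def2-SVP has -32.9 kcal/mol; the two values lie 2.1 kcal/mol apart, outside the margin; if the 4.9 kcal/mol is left out, the gap comes to 2.8 kcal/mol.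

How often such an estimate holds was counted on some computed cases of the class; for further cases it may hold less often.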